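The bonds to be made and broken can be read from the drawing, `CS[C:8](=[S:9])[O:1][CH2:3]/[CH:4]=[CH:2]/C(C)=O>>CS[C:8]([S:9][C@H:2](C(C)=O)[CH:4]=[CH2:3])=[O:1]`: S9-C2 forms and O1-C3 breaks. As drawn, from left to right, this step is a [3,3] rearrangement of an O-allylic thiono compound to the S-allylic thiolo compound, drawn as one step. Around them, S9-C8 drops to a single bond and C8-O1 rises to a double bond, while C4-C2 drops to a single bond and C3-C4 rises to a double bond. The atoms S9, C8, O1, C3, C4 and C2 make up a ring of six atoms at the saddle point, and its shape there is a boat. The carbonyl group on C2 takes no part in the bond changes and is s-cis: its oxygen lies on the same side of its bond to C2 as the double bond C4-C2.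

One saddle point joins the two structures, yet the phrase "the barrier" leaves several things open. How high does the saddle point stand? From which starting point is the height counted? What becomes of the number when the same geometries are taken to other levels, and when a continuum medium surrounds the molecule?

For this discussion, energies are given in electronic energy at ωB97M-V/def2-TZVP//B3LYP-D3(BJ)/def2-SVP in the gas phase and a barrier is counted from the reactant at its lowest located minimum, unless something else is named. The calculation gives a 32.0 kcal/mol barrier in electronic energy above the reactant at its lowest located minimum at ωB97M-V/def2-TZVP//B3LYP-D3(BJ)/def2-SVP in the gas phase.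

The path has its own reactant end as a second possible zero. That count yields a 32.0 kcal/mol barrier in electronic energy above the minimum at the reactant end of the path at ωB97M-V/def2-TZVP//B3LYP-D3(BJ)/def2-SVP in the gas phase.

Now the level of theory. Keeping the structures of the saddle point and of the minima on both sides as B3LYP-D3(BJ)/def2-SVP gave them, the barrier in electronic energy above the reactant at its lowest located minimum in the gas phase is 25.7 kcal/mol at B3LYP-D3(BJ)/def2-SVP, 33.8 kcal/mol at M06-2X/6-31G(d), 28.8 kcal/mol at PBE0-D3(BJ)/def2-TZVP, 33.7 kcal/mol at ωB97X-D/def2-SVP and 32.0 kcal/mol at ωB97M-V/def2-TZVP. Each of these can also be set against the level that produced the geometries. Taking the shifts one at a time, with B3LYP-D3(BJ)/def2-SVP as the reference, M06-2X/6-31G(d)//B3LYP-D3(BJ)/def2-SVP gives a barrier, counted from the reactant at its lowest located minimum, that is 8.1 kcal/mol higher, in electronic energy in the gas phase. Next, with B3LYP-D3(BJ)/def2-SVP as the reference, PBE0-D3(BJ)/def2-TZVP//B3LYP-D3(BJ)/def2-SVP gives a barrier, counted from the reactant at its lowest located minimum, that is 3.1 kcal/mol higher, in electronic energy in the gas phase. Likewise, with B3LYP-D3(BJ)/def2-SVP as the reference, ωB97X-D/def2-SVP//B3LYP-D3(BJ)/def2-SVP gives a barrier, counted from the reactant at its lowest located minimum, that is 8.0 kcal/mol higher, in electronic energy in the gas phase.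

Last comes the medium around the molecule. The barrier, counted from the reactant at its lowest located minimum, moves by 0.8 kcal/mol on the way from the gas phase into a conductor-like polarizable continuum model of acetonitrile, at B3LYP-D3(BJ)/def2-SVP, in electronic energy: the two values count as about the same. Alongside it, the barrier, counted from the reactant at its lowest located minimum, moves by 0.6 kcal/mol on the way from the gas phase into the SMD (solvation model based on density) continuum model of acetonitrile, at B3LYP-D3(BJ)/def2-SVP, in electronic energy: the two values count as about the same. Turning to the other solvent, the barrier, counted from the reactant at its lowest located minimum, moves by 0.4 kcal/mol on the way from the gas phase into a conductor-like polarizable continuum model of toluene, at B3LYP-D3(BJ)/def2-SVP, in electronic energy: the two values count as about the same. There too a second model is available, and the barrier, counted from the reactant at its lowest located minimum, moves by 0.1 kcal/mol on the way from the gas phase into the SMD (solvation model based on density) continuum model of toluene, at B3LYP-D3(BJ)/def2-SVP, in electronic energy: the two values count as about the same.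

Where does the step lead? The path ends at the product `C=C[C@H](SC(=O)SC)C(C)=O`. The step carries a 2.9 kcal/mol reaction energy in electronic energy between the minima at the two ends of the path at B3LYP-D3(BJ)/def2-SVP in the gas phase. It also has a 1.9 kcal/mol reaction energy in electronic energy between the minima at the two ends of the path at ωB97M-V/def2-TZVP//B3LYP-D3(BJ)/def2-SVP in the gas phase. A path's ends need not be the lowest conformers: between the lowest located minima of the two sides, ωB97M-V/def2-TZVP gives an electronic reaction energy of -10.8 kcal/mol, so the reaction as a whole is downhill.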